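A: Start with what is drawn. The reactant is `C=[C:9]([C:1](N)=O)/[C:2](N)=[CH:7]\O`. C9 carries a terminal methylene group and the carboxamide carbon C1. Its neighbour C2 bears an amino group and is doubly bonded to C7, which bears a hydroxyl group and one hydrogen.

B: And the product?

A: `C=[C:9]=[C:2](N)[CH:7](O)[C:1](N)=O`. The carboxamide carbon has moved. C1-C7 forms and C1-C9 breaks. C2-C9 rises to a double bond and C2-C7 drops to a single bond. C9 keeps its methylene double bond, so the product is an allene.

B: Which atoms take part at the saddle point?

A: C1, C9, C2 and C7, and they form a ring of four atoms at the transition state.

B: What would one expect from the structures alone?

A: The forecaster reasoned that the amino group on C2 pushes its lone pair toward C7. It mistakenly thought that the hydroxyl group adds to this (that group in fact pushes the other way, toward C2), and it inferred that C7 should act as the nucleophile. The forecaster pictured the carbonyl carbon C1 as the electrophile. It expected C7 to attack C1 at the outset, and it expected C1-C9 to give way only afterwards. The forecaster concluded that the path would pass one saddle point but run in two stages, bond making and then bond breaking.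

B: And where did it put the saddle point?

A: The forecaster argued that the product gives up conjugation for a cumulene and an isolated amide. It reasoned that the four-membered arrangement forces the acyl carbon out of its plane, so the transition state should be late. The forecaster thought that push-pull assistance would keep the cost of such a carbon shift within bounds.

B: Then let us walk the path. Conventions, please.

A: On energies, barriers are counted from the minimum at the reactant end of the path; unless something else is named they are given in electronic energy, in the gas phase, at B3LYP-D3(BJ)/def2-SVP. On bonding, bond orders are Wiberg bond orders in the IAO basis.

B: Take a point in the middle region and look at the two bonds to C1.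

A: There, at 48% of the stretch of the path in which the bonds change the electronic energy at B3LYP-D3(BJ)/def2-SVP in the gas phase is 70.6 kcal/mol above the minimum at the reactant end of the path, with C1-C7 at 1.88 Å (bond order 0.47), C1-C9 at 1.70 Å (0.75).

B: How high is the top of the climb?

A: The calculation finds a 74.7 kcal/mol barrier in electronic energy above the minimum at the reactant end of the path at B3LYP-D3(BJ)/def2-SVP in the gas phase. A single-point refinement on the same geometry yields a 70.7 kcal/mol barrier in electronic energy above the minimum at the reactant end of the path at ωB97M-V/def2-TZVP//B3LYP-D3(BJ)/def2-SVP in the gas phase.

B: So, for the height?

A: The blind forecast of 38.0 kcal/mol for the barrier in electronic energy above the minimum at the reactant end of the path at B3LYP-D3(BJ)/def2-SVP in the gas phase was 36.7 kcal/mol too low.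

B: Where on the path does the top stand?

A: For its location, the transition state lies at 59% of the stretch of the path in which the bonds change. The blind forecast that the transition state would be late does not hold: judged by how far the bond changes have come, the transition state is central.

B: Now the sequence of the two bonds to C1.

A: Concerning the sequence, the forecast that C1-C7 would change before C1-C9 along the path holds: along the path C1-C7 changes before C1-C9.

B: Does the path divide into parts?

A: As to its shape, the forecast that the path would run in two stages does not hold: the path has a single stage.

B: Finish at the product end. What do C1 and its two partners look like there?

A: Close to the end of the stretch, at 99% of the stretch of the path in which the bonds change the electronic energy at B3LYP-D3(BJ)/def2-SVP in the gas phase is 49.8 kcal/mol above the minimum at the reactant end of the path, with C1-C7 at 1.56 Å (bond order 0.89), C1-C9 at 2.37 Å (0.09).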